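The forecaster pictured two planar partners stacked face to face in `Cl[C:5]#[N+:2][N-:7]c1ccccc1.CO[C:1](C)=[CH2:3]>>CO[C@:1]1(C)[C:5](Cl)=[N:2][N:7](c2ccccc2)[CH2:3]1`. As drawn, from left to right, this step is a 1,3-dipolar cycloaddition of a nitrile imine to an alkene. Of the two molecules, partner A is `Cl[C:5]#[N+:2][N-:7]c1ccccc1`, which bears N2, C5 and N7, and partner B is `[CH2:3]=[C:1](C)OC`, which bears C1 and C3.

What can be read off the drawing? C5 bears the chlorine and is triple-bonded to N2, which carries the formal positive charge. N7 bears the phenyl group and the formal negative charge. C1 bears a methoxy group and a methyl group, and C3 is the methylene end of the double bond. The new bonds are C5-C1 and N7-C3. The C1-C3 double bond drops to a single bond, and the product is a five-membered ring with a double bond between C5 and N2.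

How long should the two forming bonds be at the transition state? The forecaster reasoned that the methoxy group made the alkene electron-rich and left C3 as its nucleophilic end. The forecaster judged that the chlorine made the dipole more electrophilic and that the phenyl group spread its negative charge. The forecaster argued that C1 carried a methyl group as well and could hold positive character beside the oxygen. N7-C3 should therefore be somewhat more developed, and C5-C1 should stay long. The forecaster concluded that both distances should be long.

What should the transition state look like as a whole? The forecaster expected it to lie early on the path, with the ring far from closed.

How high should the climb be? The forecaster reasoned that the electronic barrier would be modest for a reactive dipole and an activated alkene. The free energy counted from the separated molecules should add an entropic cost for bringing two molecules into an ordered stack.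

Now the computed route from the two molecules to the ring. Along it, the path has a single stage.

Where do the two forming bonds stand at the saddle point? The optimised structure has a C5-C1 distance of 2.35 Å at the transition state. The forecast of 2.40 Å for C5-C1 turned out 0.05 Å too long, which counts as a hit. For the other new bond, the same structure shows an N7-C3 distance of 2.42 Å. The forecast of 2.25 Å for N7-C3 turned out 0.17 Å too short. On the product side, the path ends with a C5-C1 distance of 1.53 Å at the product end of the path and an N7-C3 distance of 1.46 Å.

The bond orders are of Wiberg's kind, in the IAO basis and the charges are IAO charges, at B3LYP-D3(BJ)/def2-SVP. How far have the bonds come at the saddle point? The bond order of C5-C1 at the transition state, 0.22, and that of N7-C3, 0.21, are about the same. In terms of progress, C5-C1 has covered 23% of the way to its product bond order at the transition state, and N7-C3 has covered 22% of the way to its product bond order. On average the two forming bonds stand at 23% of their change in bond order, with a synchronicity of 0.96 at the transition state. Among the bonds already present, the calculation has a bond order of 1.98 for C5-N2 at the transition state, a bond order of 1.55 for C1-C3 and a bond order of 1.38 for N2-N7. The blind forecast that the transition state would be early holds: the transition state is early.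

Does charge pass between the partners on the way up? In the computed structure, partner B has given up 0.09 e of charge at the transition state, and partner A has taken up 0.09 e of charge at the transition state.

Which pair of frontier orbitals lies closer? The two orbitals in question are the HOMO of partner B at -6.1 eV at B3LYP-D3(BJ)/def2-SVP and the LUMO of partner A at -2.4 eV at B3LYP-D3(BJ)/def2-SVP. The gap from the HOMO of partner A to the LUMO of partner B at B3LYP-D3(BJ)/def2-SVP, 7.1 eV, is larger than the gap from the HOMO of partner B to the LUMO of partner A at B3LYP-D3(BJ)/def2-SVP, 3.7 eV.

What does it cost to bring the partners into this geometry? For the energies, the setting, unless another is named: free energy (low modes after Grimme, 1 atm), PBE0-D3(BJ)/def2-TZVP//B3LYP-D3(BJ)/def2-SVP, the gas phase, with a barrier measured from the separated molecules. Each partner has to be bent out of its relaxed shape. The electronic distortion energy of partner A at B3LYP-D3(BJ)/def2-SVP in the gas phase, 11.5 kcal/mol, is larger than that of partner B, 4.8 kcal/mol. The 11.5 kcal/mol of electronic energy to distort partner A, the 4.8 kcal/mol of electronic energy to distort partner B and the electronic interaction energy of -13.6 kcal/mol between them add up to the barrier of 2.7 kcal/mol in electronic energy above the separated molecules at B3LYP-D3(BJ)/def2-SVP in the gas phase.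

How much energy separates the two ends of the step? Between them, the calculation has a -49.8 kcal/mol reaction energy in free energy (low modes after Grimme, 1 atm) between the separate, relaxed molecules of the two sides at PBE0-D3(BJ)/def2-TZVP//B3LYP-D3(BJ)/def2-SVP in the gas phase.

How high is the climb in free energy, then? The calculation gives a barrier of 19.5 kcal/mol in free energy (low modes after Grimme, 1 atm) above the separated molecules at PBE0-D3(BJ)/def2-TZVP//B3LYP-D3(BJ)/def2-SVP in the gas phase. The blind forecast of 18.0 kcal/mol for the barrier in free energy (low modes after Grimme, 1 atm) above the separated molecules at PBE0-D3(BJ)/def2-TZVP//B3LYP-D3(BJ)/def2-SVP in the gas phase turned out 1.5 kcal/mol too low, which counts as a hit.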